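`COC(OC)[C:8]#[N+:5][CH-:4]/[C:1](C)=[N:7]/C`

A dimethoxymethyl group sits on C8, and a methyl group sits on each of C1 and N7, in the step `COC(OC)[C:8]#[N+:5][CH-:4]/[C:1](C)=[N:7]/C>>COC(OC)[c:8]1[n:7](C)[c:1](C)[cH:4][n:5]1`. The step drawn here, read from left to right, is a ring closure of a C-imidoyl nitrile ylide to an imidazole. The reacting atoms of the reactant form an open chain in the order N7, C1, C4, N5, C8. N5 carries a formal positive charge, and C4 carries a formal negative charge and one hydrogen. N7 and C8 stand at the two ends of that chain. The one bond drawn as new is C8-N7, which forms between those ends. C8-N5 drops from a triple to a double bond. C1-N7 drops to a single bond. C4-C1 rises to a double bond. The product is a neutral imidazole with no formal charges, and its ring has five atoms: C8, N7, C1, C4 and N5. C8 stands between N5 and N7 in that ring, and N5 bears no substituent. No structure was relaxed in a solvent model: each such model acts on the gas-phase geometries as they are; the level is B3LYP-D3(BJ)/def2-SVP throughout, and the kind of energy is electronic; every barrier is taken from the reactant at its lowest located minimum. For this step a barrier of 3.6 kcal/mol in the gas phase stands beside one of 3.9 kcal/mol in a conductor-like polarizable continuum model of acetonitrile: the change of medium shifts the barrier by +0.3 kcal/mol. Across the 64 steps counted in this class, the shift of the barrier has +0.9 kcal/mol as its median and +0.4 kcal/mol to +1.3 kcal/mol as the span of eight in ten; this step is one of the counted; it lies below that span. With a further step of the class in view, its barrier in the gas phase plus 0.9 kcal/mol stands for the one in the conductor-like model of acetonitrile, in most cases within 0.5 kcal/mol (so far does the span reach from its median); the margin is as wide as the shift scatters in the class and says nothing of a model's accuracy; more than half of the median shift is margin here (0.5 kcal/mol of 0.9 kcal/mol): the direction carries to a further step, the size much less so. With this step's own numbers the rule reads 3.6 kcal/mol plus 0.9 kcal/mol, or 4.5 kcal/mol, beside 3.9 kcal/mol computed in the conductor-like model of acetonitrile, and that leaves 0.6 kcal/mol, outside the margin; with nothing added the gap would be 0.3 kcal/mol: on this step the rule does worse than leaving the barrier as it is.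

How often such an estimate holds was counted on some computed cases of the class; for further cases it may hold less often.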